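Start with what is on the page. The methoxymethyl member, as drawn, is `Clc1ccc([CH:9]=[N+:7]=[N-:4])cc1.COCC[C:3]#[CH:1]>>COCC[C:3]1=[CH:1][N:4]=[N:7][C@H:9]1c1ccc(Cl)cc1`. The diazo compound `[N-:4]=[N+:7]=[CH:9]c1ccc(Cl)cc1` has a chlorophenyl ring on C9, and the same diazo compound serves in both reactions. Two bonds form, C9-C3 and N4-C1. The product `COCC[C:3]1=[CH:1][N:4]=[N:7][C@H:9]1c1ccc(Cl)cc1` has a ring of five atoms. On the alkyne, C1 carries a hydrogen and C3 carries the chain, and that chain is what was changed. The methoxycarbonyloxy member swaps `[CH:1]#[C:3]CCOC` for `[CH:1]#[C:3]COC(=O)OC`. In `[CH:1]#[C:3]CCOC` two methylene groups stand between C3 and the ether oxygen. In `[CH:1]#[C:3]COC(=O)OC` one methylene stands between C3 and an oxygen of the carbonate group. Either way a methylene sits directly on C3, and the change begins on the atom beyond it.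

From the structures one would expect the carbonate oxygen to pull harder on the triple bond than an ether oxygen placed one carbon out. The forecaster expected the methoxycarbonyloxy member to have the lower barrier on that account. It reasoned that the pull would travel through saturated carbons alone, and that this would limit the gap between the two barriers.

Energies are given in electronic energy at ωB97M-V/def2-TZVP//B3LYP-D3(BJ)/def2-SVP in the gas phase and a barrier is counted from the separated molecules, unless something else is named. On which member sits below the other, the blind forecast that the methoxycarbonyloxy member would have the lower barrier holds: the barrier in electronic energy above the separated molecules at ωB97M-V/def2-TZVP//B3LYP-D3(BJ)/def2-SVP in the gas phase for the methoxycarbonyloxy member, 13.5 kcal/mol, is lower than that for the methoxymethyl member, 16.0 kcal/mol. The blind forecast of 1.2 kcal/mol for the gap by which the methoxycarbonyloxy member would lie below the other, both barriers taken in electronic energy above the separated molecules at ωB97M-V/def2-TZVP//B3LYP-D3(BJ)/def2-SVP in the gas phase, came out 1.3 kcal/mol too small, which counts as a hit. In the calculation, the barrier in electronic energy above the separated molecules at ωB97M-V/def2-TZVP//B3LYP-D3(BJ)/def2-SVP in the gas phase of the methoxymethyl member lies 2.5 kcal/mol above that of the methoxycarbonyloxy member.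

Now the transition state of each member, where the five reacting atoms form a ring. The bond orders are of Wiberg's kind, in the IAO basis and the charges are IAO charges, at B3LYP-D3(BJ)/def2-SVP. The transition state is early in both members. The chain hangs on C3. The bond to ask about next is C9-C3, with N4-C1 as its partner. C9-C3 and N4-C1 are about equally far along at the transition state of the methoxymethyl member. Across the pair, the two members are about the same in the mean share of their change in bond order that the two forming bonds have made, the charge on C9, the charge on N4, the charge on C3 and the synchronicity, all at the transition state. That leaves C1, the alkyne end carrying the hydrogen. Here the charge on C1 at the transition state of the methoxymethyl member, -0.25 e, is more negative than that at the transition state of the methoxycarbonyloxy member, -0.22 e.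

The ring products come next. The reaction energy in electronic energy between the separate, relaxed molecules of the two sides at ωB97M-V/def2-TZVP//B3LYP-D3(BJ)/def2-SVP in the gas phase for the methoxymethyl member, -54.6 kcal/mol, is higher than that for the methoxycarbonyloxy member, -56.9 kcal/mol. A second pair of barriers comes from the method that gave the optimised structures. The barrier in electronic energy above the separated molecules at B3LYP-D3(BJ)/def2-SVP in the gas phase for the methoxycarbonyloxy member, 8.2 kcal/mol, is lower than that for the methoxymethyl member, 11.8 kcal/mol.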